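`[H]/N=[CH:8]\[O:7][CH3:6]`

Start with the drawing: C8 carries one hydrogen, the nitrogen of its imine unit, which has a hydrogen of its own, and O7; O7 links C8 to C6, a methyl carbon, and H6 is one of the three hydrogens on C6. The step as drawn: `[H]/N=[CH:8]\[O:7][CH3:6]>>[O:7]=[CH2:6].N=[CH2:8]`. A class here gathers steps in which the same bonds change; in this step a carbon-hydrogen bond forms, a carbon-hydrogen bond breaks, a carbon-oxygen bond breaks and a carbon-oxygen single bond becomes a double bond; its fellow members are steps that start from one molecule, from two public data sets, recomputed here. For the class it counts which bonds change and which of them share an atom, nothing else in the molecule; no member has more than 9 non-hydrogen atoms. The reactant is methyl formimidate, a single open-chain molecule with no charge, and the two products are formaldehyde and methanimine. Between the named atoms, H6 is the hydrogen that changes partner: C6-H6 breaks and C8-H6 forms. C8-O7 breaks too, the one link between the two fragments. C6-O7 rises to a double bond. The reacting atoms are C8, O7, C6 and H6, and at the saddle point they form a ring of four atoms. What is new on the product side: O7 is a carbonyl oxygen on C6, which now bears two hydrogens, and C8 bears two hydrogens, the former H6 among them, beside its nitrogen. Gas phase, electronic energies, barriers from the minimum at the reactant end of the path; the geometries come from B3LYP-D3(BJ)/def2-SVP. This step's barrier is 87.5 kcal/mol at B3LYP-D3(BJ)/def2-SVP and 89.8 kcal/mol at ωB97M-V/def2-TZVP: it moves by +2.3 kcal/mol. That move has a median of +2.5 kcal/mol in its class (64 steps computed alike) and runs from +1.3 kcal/mol to +4.9 kcal/mol in eight of ten: this step lies inside that span. For a next step of this class computed alike, add the class's median to its barrier at B3LYP-D3(BJ)/def2-SVP and allow 2.4 kcal/mol either way for the barrier at ωB97M-V/def2-TZVP: of the steps counted, eight of ten or more bear that out. This step's own barriers, 87.5 kcal/mol at B3LYP-D3(BJ)/def2-SVP and 89.8 kcal/mol at ωB97M-V/def2-TZVP, differ by 2.3 kcal/mol; the sum with the median, 90.0 kcal/mol, is 0.2 kcal/mol off, within the allowance. This step is one of the 64 steps counted.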